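Here is today's case, and I want you to read it from the structures alone: `[N-:9]=[N+:2]=[O:1].CN(C)C(=O)[CH:6]=[CH2:3]>>CN(C)C(=O)[C@H:6]1[O:1][N:2]=[N:9][CH2:3]1`. The forecaster's first thought on seeing it was that this dipole would be a very weak one, with two ends that would both be poor nucleophiles. The step drawn here, read from left to right, is a 1,3-dipolar cycloaddition of nitrous oxide to an alkene. Partner A is `[N-:9]=[N+:2]=[O:1]`, which bears O1, N2 and N9, and partner B is `[CH2:3]=[CH:6]C(=O)N(C)C`, which bears C3 and C6.

Now count what has to happen, as you would at the board. Partner A is a chain of three atoms, O1, N2 and N9, and partner B offers the double bond C6-C3, with the dimethylamide group on C6. Two bonds form, O1-C6 and N9-C3, and the product is a ring of five atoms. Walk round that ring and you meet O1, N2, N9, C3 and C6, and then O1 again. C6-C3 drops to a single bond, and so does O1-N2.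

What would the transition state look like to somebody with no computer at hand? The forecaster reasoned that the carbonyl conjugated to the alkene would make C3 the electrophilic carbon. The forecaster took N9 for the better nucleophilic end of the dipole (probably a mistake, since in the usual picture of nitrous oxide that end is the oxygen), and on that premise N9-C3 should be the shorter of the two new bonds. O1 would have to reach the substituted carbon C6. That carbon should be less electrophilic, so O1-C6 should stay long. The forecaster pictured one new bond short and the other still long, and it concluded that the transition state would be central overall. And how hard would the step be? The forecaster argued that a large gap between the frontier orbitals would leave this dipole unreactive, and that the amide would be a weak acceptor.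

Now to the calculation. Does one saddle point join the two ends, or is there a stop on the way? The path runs in one stage, and the saddle point carries a single imaginary frequency of 481i cm-1.

Take the nitrogen end to begin with. The optimised structure has an N9-C3 distance of 1.93 Å at the transition state, and the forecast of 2.00 Å for N9-C3 proved 0.07 Å too long, which counts as a hit. Now the oxygen end: you find an O1-C6 distance of 2.13 Å; the forecast of 2.35 Å for O1-C6 proved 0.22 Å too long. For scale, look at the closed ring, which has an O1-C6 distance of 1.44 Å at the product end of the path and an N9-C3 distance of 1.47 Å.

For the bonds themselves, the bond orders are of Wiberg's kind, in the IAO basis and the charges are IAO charges, at B3LYP-D3(BJ)/def2-SVP. What do the two new contacts show? The bond order of N9-C3 at the transition state, 0.48, is larger than that of O1-C6, 0.31. And the bonds already there in the partners? At the saddle point you read a bond order of 1.46 for C6-C3 at the transition state, a bond order of 1.40 for O1-N2 and a bond order of 2.08 for N9-N2. Now watch the atoms move across the saddle: N9-C3 makes up 66% of the stretching of the two forming bonds in the imaginary mode, and O1-C6 makes up 34% of the stretching of the two forming bonds in the imaginary mode. How far along the road does that put the new bonds? N9-C3 has made 49% of its change in bond order at the transition state, and O1-C6 has made 33% of its change in bond order. On average the two forming bonds stand at 41% of their change in bond order, and the blind forecast that the transition state would be central holds: this is a central transition state.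

Does charge move between the partners? Partner B has given up 0.14 e of charge at the transition state, and partner A has taken up 0.14 e of charge at the transition state.

Time for the energies. The setting, unless another is named: free energy (harmonic, 1 atm), ωB97X-D/def2-TZVP//B3LYP-D3(BJ)/def2-SVP, the gas phase, with a barrier measured from the complex of the two partners. Which frontier pair stands closer? The gap from the HOMO of partner B to the LUMO of partner A at B3LYP-D3(BJ)/def2-SVP, 6.0 eV, is smaller than the gap from the HOMO of partner A to the LUMO of partner B at B3LYP-D3(BJ)/def2-SVP, 8.3 eV. What does it cost you to bend the two partners into shape? The electronic distortion energy of partner A at B3LYP-D3(BJ)/def2-SVP in the gas phase, 34.1 kcal/mol, is larger than that of partner B, 7.7 kcal/mol. Beside that stands an electronic interaction energy of -20.8 kcal/mol between the two distorted partners at the transition state at B3LYP-D3(BJ)/def2-SVP in the gas phase. And the two ends of the path? The path closes with a reaction energy of 0.4 kcal/mol between the minima at the two ends of the path, in free energy (harmonic, 1 atm) at ωB97X-D/def2-TZVP//B3LYP-D3(BJ)/def2-SVP in the gas phase.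

How high, then, is the climb you have been waiting for? One set of structures, the saddle point and the minima on both sides as optimised at B3LYP-D3(BJ)/def2-SVP, gives a barrier in free energy (harmonic, 1 atm) above the complex of the two partners in the gas phase of 30.1 kcal/mol at B3LYP-D3(BJ)/def2-SVP, 31.9 kcal/mol at B3LYP-D3(BJ)/def2-TZVP, 34.9 kcal/mol at M06-2X/6-311+G(d,p), 29.7 kcal/mol at PBE0-D3(BJ)/def2-SVP and 35.8 kcal/mol at ωB97X-D/def2-TZVP. The blind forecast of 34.0 kcal/mol for the barrier in free energy (harmonic, 1 atm) above the complex of the two partners at ωB97X-D/def2-TZVP//B3LYP-D3(BJ)/def2-SVP in the gas phase proved 1.8 kcal/mol too low, which counts as a hit.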